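To make and break in `Oc1ccc(/[CH:9]=[CH:8]/[CH2:7][O:5][CH:2]=[CH2:3])cc1>>Oc1ccc([C@H:9]([CH2:3][CH:2]=[O:5])[CH:8]=[CH2:7])cc1`: C3-C9 is the new bond, O5-C7 is the bond that is lost. Those are the only two sigma bonds at stake; the other changes are double bonds relocating along the chain.

Walk the reactant from the vinyl end. C3 is a terminal methylene, double-bonded to C2, and C2 carries O5. O5 is an ether oxygen, and its second neighbour is C7, a methylene. C7 is bonded to C8, C8 is double-bonded to C9, and C9 carries the para-hydroxyphenyl ring. So the reactant is an allyl vinyl ether with the aryl group on the allyl terminus.

Count the chain: C3, C2, O5, C7, C8, C9. That makes six atoms in a row, a double bond at each end, and O5-C7 in the middle. Note to self: tie the two ends to each other, cut the middle, and everything else is bookkeeping.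

The bookkeeping goes like this. C2-O5 rises to a double bond, and that is the aldehyde carbonyl of the product. C7-C8 rises to a double bond, so C7 is now the terminal methylene of a vinyl group. C3-C2 drops to a single bond. C8-C9 drops to a single bond. All six changes belong to the same step. At the saddle point the reacting atoms form a ring of six atoms, in a boat shape.

What does the product look like? C9 is now a stereocentre with four different groups on it: a hydrogen, the aryl ring, the vinyl group through C8, and the methylene C3, which carries the aldehyde carbon C2. The hydroxyl group and the aromatic ring appear in none of the listed changes; the hydroxyl stands para to C9 on both sides of the arrow.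

Each number in a solvent rests on single points at the gas-phase geometries, in electronic energy at B3LYP-D3(BJ)/def2-SVP, and is set against the gas phase; the barrier is counted from the minimum at the reactant end of the path; up to 0.5 kcal/mol counts as about the same. The calculation finds a barrier of 30.0 kcal/mol in the gas phase for this step. For acetonitrile, the conductor-like model lowers the barrier by 1.9 kcal/mol; SMD lowers it by 1.3 kcal/mol. For toluene, the conductor-like model lowers the barrier by 1.0 kcal/mol; SMD lowers it by 0.7 kcal/mol. Acetonitrile leaves the barrier 0.9 kcal/mol below where toluene leaves it, both in the conductor-like model. By charge is meant the IAO charge. The labelled atoms are the six chain atoms C3, C2, O5, C7, C8 and C9 as drawn: C3-C9 forms, O5-C7 breaks, C2-O5 and C7-C8 rise to double bonds, and C3-C2 and C8-C9 drop to single bonds. At the transition state the labelled atoms bear 0.18 e more charge, signs aside, than at the reactant end of the path. Take 100 steps computed alike whose labelled atoms bear over 0.10 e more charge, signs aside, at the transition state: acetonitrile in the conductor-like model lowers the barrier in 64 of them, leaves it about the same in 20 and raises it in 16; this step is among the 64 with the lower barrier; in SMD acetonitrile lowers this step's barrier.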